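The reaction is `C/[CH:4]=[N+:6](/C)[O-:1].FC(F)[C:9]#[CH:5]>>C[C@@H:4]1[N:6](C)[O:1][C:9](C(F)F)=[CH:5]1`. On the left, C4 carries a methyl group and a hydrogen and is double-bonded to N6, which carries a second methyl group and O1 with its negative charge. In the other molecule, C9 carries the difluoromethyl group and is triple-bonded to C5, which carries a hydrogen. As drawn, from left to right, this step is a 1,3-dipolar cycloaddition of a nitrone to an alkyne. Two bonds must form: C4-C5 and O1-C9. The product holds a ring of five atoms.

From the structures one would expect two costs on the way up: the nitrone would lose its delocalization and the alkyne would have to bend at both ends. The forecaster judged that the difluoromethyl group would activate the alkyne somewhat and that the methyl groups would add a small cost at C4-C5. The forecaster concluded that the barrier would lie a bit below that of the unactivated parent. For the overall energy change, the forecaster reasoned that two pi bonds would be traded for two new sigma bonds. The forecaster argued that the triple bond would be a poor partner in its own right and that the product double bond would be conjugated with the ring oxygen. It expected a downhill step with the nitrone's lost delocalization as a tempering cost.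

Any barrier needs a convention, and here unless something else is named, barriers are counted from the separated molecules and given in electronic energy, in the gas phase, at ωB97M-V/def2-TZVP//B3LYP-D3(BJ)/def2-SVP. The calculation arrives at a 10.2 kcal/mol barrier in electronic energy above the separated molecules at ωB97M-V/def2-TZVP//B3LYP-D3(BJ)/def2-SVP in the gas phase. The blind forecast of 15.0 kcal/mol for the barrier in electronic energy above the separated molecules at ωB97M-V/def2-TZVP//B3LYP-D3(BJ)/def2-SVP in the gas phase lies 4.8 kcal/mol over the calculated value.

The separated molecules are one starting point, and the complex of the two partners is another. Counted from that complex, the same saddle point carries a 17.1 kcal/mol barrier in electronic energy above the complex of the two partners at ωB97M-V/def2-TZVP//B3LYP-D3(BJ)/def2-SVP in the gas phase. The gap between the two starting points can also be read at the level of the geometries. Counted from the complex of the two partners the barrier in electronic energy at B3LYP-D3(BJ)/def2-SVP in the gas phase is 10.1 kcal/mol higher than counted from the separated molecules. One caution: in a basis of this size each partner borrows the other's basis functions once the two are close, which lowers the complex and the transition state by a few kcal/mol against the separated molecules (basis-set superposition).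

The next question is the level of theory itself. Across the methods, with the saddle point and the minima on both sides kept as optimised at B3LYP-D3(BJ)/def2-SVP, the barrier in electronic energy above the separated molecules in the gas phase comes to 5.1 kcal/mol at B3LYP-D3(BJ)/def2-SVP, 6.5 kcal/mol at M06-2X/6-31G(d), 7.7 kcal/mol at ωB97X-D/def2-SVP, 12.8 kcal/mol at ωB97X-D/def2-TZVP and 10.2 kcal/mol at ωB97M-V/def2-TZVP. Set against the geometry's own level, in electronic energy in the gas phase, the change from B3LYP-D3(BJ)/def2-SVP to M06-2X/6-31G(d)//B3LYP-D3(BJ)/def2-SVP raises the barrier, counted from the separated molecules, by 1.4 kcal/mol. The same comparison runs on: in electronic energy in the gas phase, the change from B3LYP-D3(BJ)/def2-SVP to ωB97X-D/def2-SVP//B3LYP-D3(BJ)/def2-SVP raises the barrier, counted from the separated molecules, by 2.6 kcal/mol. Closing this comparison, in electronic energy in the gas phase, the change from B3LYP-D3(BJ)/def2-SVP to ωB97X-D/def2-TZVP//B3LYP-D3(BJ)/def2-SVP raises the barrier, counted from the separated molecules, by 7.7 kcal/mol.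

The step leads to the product with a reaction energy of -52.4 kcal/mol in electronic energy between the separate, relaxed molecules of the two sides at ωB97M-V/def2-TZVP//B3LYP-D3(BJ)/def2-SVP in the gas phase. The blind forecast of -41.0 kcal/mol for the reaction energy in electronic energy between the separate, relaxed molecules of the two sides at ωB97M-V/def2-TZVP//B3LYP-D3(BJ)/def2-SVP in the gas phase lies 11.4 kcal/mol over the calculated value. The path itself has a reaction energy of -45.5 kcal/mol in electronic energy between the minima at the two ends of the path at ωB97M-V/def2-TZVP//B3LYP-D3(BJ)/def2-SVP in the gas phase. The same path also has a reaction energy of -41.9 kcal/mol in electronic energy between the minima at the two ends of the path at B3LYP-D3(BJ)/def2-SVP in the gas phase.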